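This molecule strings its rings in a line: a pyrazole carrying a methyl group on nitrogen and a trifluoromethyl group, an amide link from that pyrazole to a benzene ring, and a sulfonyl group from the opposite end of the benzene ring to the nitrogen of a piperidine.

`[C@@H:5]1([N:6]([CH2:7][CH2:1][CH2:2][CH2:3]1)S(=O)(c1ccc(NC(=O)c2n(C)nc(C(F)(F)F)c2)cc1)=O)[CH2:4]C`

Note to self: keep the labels straight, with the ring running C5-C3-C2-C1-C7-N6, the ethyl group attached to C5 through C4, and the sulfonyl group sitting on N6. That ring is the moving part. What happens here is a piperidine ring passing out of its chair. C4 on C5 is axial in the starting chair. The path starts from this chair, which need not be the lower one. The two minima are a chair and a twist-boat. Both energies and geometries were taken from OrbMol v2, a neural network potential.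

The forecaster started from N6: the arylsulfonyl group pulled hard on electrons, leaving this nitrogen flatter than an ordinary amine nitrogen, with its lone pair drawn towards sulfur, and that softened the torsions around it, which put the barrier a little under that of a plain carbocycle of the same ring size. The forecaster placed the ethyl group axial in the starting chair, reasoning that an equatorial ethyl would clash with the sulfonyl oxygens across the almost planar nitrogen, and took the start for a well-relaxed minimum carrying only a mild penalty from the hydrogens on the C2 and C7 side. Leaving the chair was thought to release part of that strain and to trim both the barrier and the energy of the end slightly, though the twist-boat still had to keep C4 away from the sulfonyl group, which left the relief small. The top was pictured as a half-chair-like structure, with the flattening concentrated around C3, C2, C1 and C7 and the easy torsions near N6 taking up the distortion. Eclipsing among the methylene hydrogens was taken to set most of the cost. The distant amide, pyrazole and trifluoromethyl groups were given no role beyond minor sulfonyl rotation. On these grounds the forecaster settled on a barrier a little under the carbocycle value and a twist-boat sitting clearly above the start.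

Now the calculated path, walked from the chair onward. Barriers count from the starting minimum, in gas-phase electronic energy. The climb passes a saddle point 9.6 kcal/mol above the start. The path began from one initial conformer. On the barrier the forecaster said 9.5 kcal/mol, which is 0.1 kcal/mol too low. The end lies 3.7 kcal/mol above the start. The guess for the end minus the start, 4.5 kcal/mol, turned out 0.8 kcal/mol too high. The same saddle sets a barrier of 5.9 kcal/mol for the way back. The potential approximates ωB97M-V in def2-TZVPD.

Okay, on to the ring shape. The ring's puckering amplitude goes from 0.54 Å in the chair to 0.53 Å at the top and to 0.75 Å in the twist-boat. The total of the bond angles around N6 reads 345° at the top, against about 350° in the chair and about 350° in the twist-boat. The step stops before the other chair, which was left out.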